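`C[C:8](/[CH:2]=[C:1](/C1CC1)[CH:7]=[CH2:9])=[C:6]=O`

Which bonds have to be made and broken, from C6-C9 along the chain to C6-C8, in `C[C:8](/[CH:2]=[C:1](/C1CC1)[CH:7]=[CH2:9])=[C:6]=O>>C[C:8]1=[CH:2][C:1](C2CC2)=[CH:7][CH2:9][C:6]1=O`?

As drawn, from left to right, this step is a six-electron ring closure of a dienylketene to a cyclohexa-2,4-dienone.

Take C6-C9 on its own: it is the one new bond on the product side, joining two atoms that stand apart in the reactant, and it closes the ring. On the left stands an open-chain dienylketene, with C6 as the central ketene carbon, bound to oxygen and to C8, and C9 as the terminal methylene carbon of the chain. On the right stands a six-membered carbocyclic ketone with two ring double bonds. No connection between two atoms is lost outright; what goes are three double bonds. C6-C8 drops to a single bond, and C6 ends as the carbonyl carbon of the ring. C2-C1 drops to a single bond. C7-C9 drops to a single bond, and C9 ends as a ring methylene carbon between C6 and C7. C8-C2 rises to a double bond, and C1-C7 rises to a double bond. C8 bears a methyl group and C1 a cyclopropyl group, while C2 and C7 each bear one hydrogen.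

Each reaction energy is taken between the reactant and the product, each at its lowest located minimum; electronic energies in the gas phase are used throughout; the geometries come from B3LYP-D3(BJ)/def2-SVP and stay the same at both levels. From M06-2X/def2-TZVP to ωB97M-V/def2-TZVP this step's reaction energy goes from -29.7 kcal/mol to -31.8 kcal/mol: the reaction energy shifts by -2.1 kcal/mol. Among the 127 steps counted for this class, the median shift is -2.3 kcal/mol, with eight of ten between -3.1 kcal/mol and -1.8 kcal/mol; this step is among those counted and lies inside that span. For a further step of this class, the class's rule gives that step's reaction energy at ωB97M-V/def2-TZVP as the one at M06-2X/def2-TZVP less 2.3 kcal/mol, allowing 0.8 kcal/mol, as far as that span reaches from the median; the margin tells how well the one level can stand in for the other in this class, not how accurate either is. For this step the rule yields -29.7 kcal/mol less 2.3 kcal/mol, that is -32.0 kcal/mol; the value computed at ωB97M-V/def2-TZVP is -31.8 kcal/mol, 0.2 kcal/mol away, inside the margin.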